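I begin with what the forecaster could see. It had the structures, the bonds that change, the level and the medium. It had nothing from the calculation itself, neither an energy nor a length. So I read the drawing the same way, from the atoms outward. The drawing is `CO/[CH:7]=[CH:5]/[CH:3]=[CH2:4].C[C:6]#[C:2]C#N>>CO[C@H:7]1[CH:5]=[CH:3][CH2:4][C:2](C#N)=[C:6]1C`.

The step drawn here, read from left to right, is a Diels-Alder reaction with an alkyne as the dienophile.

Partner A is `[CH2:4]=[CH:3]/[CH:5]=[CH:7]/OC`, which bears C3, C4, C5 and C7, and partner B is `C[C:6]#[C:2]C#N`, which bears C2 and C6.

I go through the atoms one by one. C7 carries the methoxy group through its oxygen. C4 is the methylene end of the chain. C2 carries the cyano group. C6 carries the methyl group. C4-C2 forms and C7-C6 forms, so a ring of six atoms closes. That ring holds C7, C5, C3, C4, C2 and C6. C3-C5 rises to a double bond. C4-C3 and C5-C7 drop to single bonds, and C2-C6 drops from a triple to a double bond. I fix that reading and turn to the forecaster's reasoning.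

The forecaster reasoned that the methoxy group would push the occupied orbital of partner A up and gather it at C4. It reasoned that the cyano group would pull the empty orbital of partner B down and place its largest amplitude on C6. The forecaster concluded that the best pairing would join C4 to C6. The forecaster argued that the path as drawn would therefore be a mismatch, and it expected a weaker donor-acceptor interaction on that account. The forecaster thought an alkyne a little less reactive than an alkene, because its in-plane pi bond should be stiffer. To the forecaster, those two points would put the barrier somewhat above that of the other isomer.

The forecaster expected C4 to carry the most charge transfer and the cyano group on C2 to accept it. It concluded that C4-C2 should be the more advanced bond. It expected C7-C6 to lag, taking both its carbons to be less eager, but it was mistaken about C6, which is the more electrophilic end of the alkyne. It pictured both bonds still distant from their final lengths, and it expected the transition state to sit roughly midway along the path.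

Now I turn to the calculation, and I start with the height of the climb. Here the level is ωB97X-D/def2-SVP//B3LYP-D3(BJ)/def2-SVP in the gas phase, energies are told in electronic energy and a barrier is measured from the separated molecules, save where something else is named. In the calculation, on the geometries optimised at B3LYP-D3(BJ)/def2-SVP, the saddle point's and those of the minima on both sides, the barrier in electronic energy above the separated molecules in the gas phase comes to 17.2 kcal/mol at B3LYP-D3(BJ)/def2-SVP, 16.1 kcal/mol at B3LYP-D3(BJ)/6-31G(d), 20.7 kcal/mol at M06-2X/6-311+G(d,p), 24.0 kcal/mol at ωB97X-D/def2-TZVP and 21.0 kcal/mol at ωB97X-D/def2-SVP. The blind forecast of 22.0 kcal/mol for the barrier in electronic energy above the separated molecules at ωB97X-D/def2-SVP//B3LYP-D3(BJ)/def2-SVP in the gas phase turned out 1.0 kcal/mol too high, which counts as a hit. For the step as a whole I note a reaction energy of -63.7 kcal/mol at ωB97X-D/def2-SVP//B3LYP-D3(BJ)/def2-SVP in the gas phase, in electronic energy, between the separate, relaxed molecules of the two sides.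

What does the climb cost the two partners? The 15.7 kcal/mol of electronic energy to distort partner A, the 17.5 kcal/mol of electronic energy to distort partner B and the electronic interaction energy of -16.0 kcal/mol between them add up to the barrier of 17.2 kcal/mol in electronic energy above the separated molecules at B3LYP-D3(BJ)/def2-SVP in the gas phase.

Next I look at the two new bonds at the saddle point. The optimised structure has a C4-C2 distance of 2.23 Å at the transition state. The forecast of 2.15 Å for C4-C2 turned out 0.08 Å too short, which counts as a hit. The other new bond comes out with a C7-C6 distance of 2.33 Å. The forecast of 2.35 Å for C7-C6 turned out 0.02 Å too long, which counts as a hit. Beside these I set a C4-C2 distance of 1.51 Å at the product end of the path and a C7-C6 distance of 1.52 Å.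

How far have the bonds come at that point? By bond order is meant the Wiberg bond order in the IAO basis, by charge the IAO charge, at B3LYP-D3(BJ)/def2-SVP. The forming bonds show C4-C2 with a bond order of 0.31 at the transition state and C7-C6 with a bond order of 0.27. The chain of partner A shows C3-C5 with a bond order of 1.35, C4-C3 with a bond order of 1.54 and C5-C7 with a bond order of 1.45. The two alkyne carbons show C2-C6 with a bond order of 2.29. The two forming bonds have made 29% of their change in bond order on average. The blind forecast that the transition state would be central does not hold: the transition state is early. With the geometries unchanged, a better level, ωB97M-V/def2-TZVP, gives this step a barrier of 22.4 kcal/mol and a reaction energy of -59.2 kcal/mol.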